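Two structures lie on the desk: `[cH:3]1[c:2]2c(cc([c:8]1Oc1oc(C(Nc3c(OC)nc(nc3OC)F)=O)cc1)C)CCC2(C)C.[CH3:7]>>[C:2]12C(CCC2(C)C)=CC(C)=[C:8](Oc2oc(C(Nc3c(nc(nc3OC)F)OC)=O)cc2)[C@H:3]1[CH3:7]`. The forecaster thought at once of C3, which should turn tetrahedral as C7 bonds to it. The drawing shows an addition of a small carbon radical to a ring carbon of a six-membered aromatic ring.

Reading the drawing, C3 carries a hydrogen and lies between C2 and C8. C8 carries the oxygen that links this ring to the furan ring. C2 carries the quaternary carbon with its two methyl groups, and that carbon belongs to a fused five-membered ring. In the drawn product, C7 is a methyl group on C3, C3-C2 and C8-C3 have dropped to single bonds, and C2 carries the unpaired electron.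

The forecaster reasoned that the ring would give up its aromatic character and become a cyclohexadienyl radical. It reasoned that this cost would be only partly repaid at the saddle point, so a real barrier should remain. The forecaster assumed that polar effects should be small for a nearly neutral radical. It expected the unpaired spin to spread over C2, C8 and the ring carbon para to C3. The forecaster expected the alkyl group on C2 and the oxygen on C8 to help that spin and to lower the barrier a little. The forecaster judged that the groups flanking C3 should cost little, because a methyl radical should come in from above the ring. It also expected attraction between the radical and the large substrate to ease the transition state slightly. The forecaster expected an early transition state with the forming bond C3-C7 long. It concluded that these mild effects gave no reason to move that bond from its usual length for this type of addition.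

For the energies, barriers count from the separated molecules, as gas-phase electronic energy. OrbMol v2 (a neural network potential) produced the structures and energies. The addition faces a 9.5 kcal/mol barrier. The blind forecast of 7.5 kcal/mol for the barrier proved 2.0 kcal/mol too low. For the two sides as a whole, the calculation shows a reaction energy of -16.2 kcal/mol between the separated, relaxed molecules of both sides. One starting conformer lies behind the barrier.

Now the geometry, beginning with the ring around the attacked carbon, which has C3-C2 at 1.38 Å at the reactant end of the path and C8-C3 at 1.38 Å at the path's reactant end. Next come C3-C2 at 1.41 Å in the transition structure and C8-C3 at 1.41 Å in the transition state. Then the ring shows C3-C2 at 1.50 Å in the path's last minimum and C8-C3 at 1.50 Å at the product end. The new bond itself shows C3-C7 measuring 1.54 Å at the product end of the path. Against that stands C3-C7 at 2.16 Å in the transition state. The guess of 2.30 Å for C3-C7 turned out 0.14 Å too long. The potential imitates ωB97M-V with def2-TZVPD. A shift fitted to DFT on like steps raised the energy of the separated reactants by four tenths of a kcal/mol.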